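The reaction as drawn is `O=C(OCC)/[CH:8]=[CH:9]/COC([C@H](CC(=O)N)NC(OC(C)(C)C)=O)=O.[cH:7]1o[cH:4][cH:1][cH:5]1>>O(C(C)(C)C)C(=O)N[C@H](C(OC[C@H:9]1[C@@H:8]([C@@H:7]2O[C@H:4]1[CH:1]=[CH:5]2)C(=O)OCC)=O)CC(N)=O`. On the left stands the substrate, `CCOC(=O)/[CH:8]=[CH:9]/COC(=O)[C@@H](NC(OC(C)(C)C)=O)CC(=O)N`, whose carbon-carbon double bond joins C8 and C9. C8 carries an ethyl ester group. C9 carries a methylene group, and through its oxygen this methylene links to an ester side chain that holds a carbamate and an amide. The other reactant is the furan, `[cH:7]1[cH:5][cH:1][cH:4]o1`, whose ring runs from C4 through C1 and C5 to C7, with C4 and C7 each bonded to the ring oxygen. On the right, C9-C4 and C8-C7 form, the oxygen bridges C4 and C7, and C1-C5 turns into a double bond. In the product, C8-C9, C4-C1 and C5-C7 are single bonds.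

The reaction is a Diels-Alder reaction.

The forecaster was given the drawings, the changing bonds, the method and what was asked, but no number. The forecaster reasoned that the furan would be a poor diene, because the reaction would sacrifice its ring stabilisation. The ester group should lower the acceptor orbital of the alkene and draw electron density from the furan, and that should reduce the barrier. The forecaster judged that the methylene substituent on C9 would add some hindrance, and it thought that inductive withdrawal would partly offset this. Dispersion and weak contacts of the folded side chain should pull the transition state down somewhat. For the geometry, the forecaster reasoned that the electrophilic end would be C9, beta to the carbonyl. Its bond to the nucleophilic C4 should be the shorter one at the saddle point. The forecaster assumed that C8 would retain enolate-like negative charge, so its bond to C7 should be the longer one. Hindrance at C9 and a single ester acceptor should keep the difference between the two moderate.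

The origin of energies and geometries is OrbMol v2, which is a neural network potential. The potential was fitted to ωB97M-V/def2-TZVPD. A small network taught on similar steps at the potential's target DFT level corrected geometries and energies alike. The zero is the separated molecules, in gas-phase electronic energy. The calculation places the transition state at a barrier of 17.7 kcal/mol. The blind guess of 15.0 kcal/mol for the barrier lies 2.7 kcal/mol under the calculated value. The step as a whole has a -17.0 kcal/mol reaction energy, between the isolated, relaxed molecules of the two sides. The barrier belongs to a single initial conformer.

GFN2-xTB yielded both the charges and the Wiberg bond orders. The forming bonds show a bond order of 0.41 for C9-C4 in the transition structure and a bond order of 0.32 for C8-C7. The alkene bond of the substrate has a bond order of 1.44 for C8-C9. Within the furan ring, the computed structure has a bond order of 1.29 for C4-C1, a bond order of 1.55 for C1-C5 and a bond order of 1.33 for C5-C7.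

The optimised product has C9-C4 at 1.56 Å in the path's last minimum and a C8-C7 distance of 1.56 Å at the path's product end. Turning to the saddle point, the bond to C4 comes out with a C9-C4 length of 2.06 Å at the transition state. The guess of 2.08 Å for C9-C4 is 0.02 Å longer than the calculated value. The bond to C7 comes out with C8-C7 at 2.18 Å at the saddle. The forecast of 2.38 Å for C8-C7 is 0.20 Å longer than the calculated value.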